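Let us stand at the board and look at the left side first, `FC(F)(F)/[CH:6]=[CH:5]/[CH:7]=[CH2:8]` and `C[C:9](C)=[CH:1]C(=O)C(F)(F)F`. In the first molecule a trifluoromethyl group sits on C6, at one end of the four-carbon chain C6, C5, C7, C8, and the other end, C8, is a methylene end. In the second molecule C9 carries two methyl groups, and its neighbour C1 carries the trifluoroacetyl group. So each new bond has a substituted carbon on at least one side.

The right side of the board is `C[C:9]1(C)[C@H:6](C(F)(F)F)[CH:5]=[CH:7][CH2:8][C@H:1]1C(=O)C(F)(F)F`. Reading across, C8-C1 is a new bond and C6-C9 is a new bond, and these close a ring of six carbons as drawn. In the same step C5-C6 drops to a single bond, C8-C7 drops to a single bond, C1-C9 drops to a single bond, and C7-C5 rises to a double bond.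

As drawn, from left to right, this step is a Diels-Alder reaction.

The calculation locates the saddle point and the minima on both sides at B3LYP-D3(BJ)/def2-SVP, in the gas phase. At that saddle point the reacting atoms form a ring of six atoms, and its shape is exo, with the carbonyl of the trifluoroacetyl group s-cis to the reacting C1-C9 double bond. Every other level we meet here is a single point on those structures. How high is the barrier at the geometry's own level? What do the other levels give for it? And how far does each value stand from the first one?

Unless the sentence names something else, read every energy as electronic energy at B3LYP-D3(BJ)/def2-SVP in the gas phase and every barrier as measured from the separated molecules. We start from a barrier of 15.5 kcal/mol above the separated molecules, in electronic energy at B3LYP-D3(BJ)/def2-SVP in the gas phase. A change of basis set alone yields a barrier of 15.0 kcal/mol above the separated molecules, in electronic energy at B3LYP-D3(BJ)/6-31G(d)//B3LYP-D3(BJ)/def2-SVP in the gas phase. A further basis set yields a barrier of 22.1 kcal/mol above the separated molecules, in electronic energy at B3LYP-D3(BJ)/def2-TZVP//B3LYP-D3(BJ)/def2-SVP in the gas phase. A second functional brings a barrier of 19.6 kcal/mol above the separated molecules, in electronic energy at PBE0-D3(BJ)/def2-TZVP//B3LYP-D3(BJ)/def2-SVP in the gas phase. A third functional, with its own basis set, brings a barrier of 23.1 kcal/mol above the separated molecules, in electronic energy at ωB97X-D/6-311+G(d,p)//B3LYP-D3(BJ)/def2-SVP in the gas phase.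

Now the reaction energies. For the whole step the calculation has a reaction energy of -38.3 kcal/mol between the separate, relaxed molecules of the two sides, in electronic energy at B3LYP-D3(BJ)/def2-SVP in the gas phase. Next on the board goes a reaction energy of -37.6 kcal/mol between the separate, relaxed molecules of the two sides, in electronic energy at B3LYP-D3(BJ)/6-31G(d)//B3LYP-D3(BJ)/def2-SVP in the gas phase. Beneath it we write a reaction energy of -27.2 kcal/mol between the separate, relaxed molecules of the two sides, in electronic energy at B3LYP-D3(BJ)/def2-TZVP//B3LYP-D3(BJ)/def2-SVP in the gas phase. The two remaining single points give a reaction energy of -38.6 kcal/mol between the separate, relaxed molecules of the two sides, in electronic energy at PBE0-D3(BJ)/def2-TZVP//B3LYP-D3(BJ)/def2-SVP in the gas phase and a reaction energy of -39.8 kcal/mol between the separate, relaxed molecules of the two sides, in electronic energy at ωB97X-D/6-311+G(d,p)//B3LYP-D3(BJ)/def2-SVP in the gas phase.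

That leaves the distance of each barrier from the starting value, taken in the same order. For the first change of basis set, going from B3LYP-D3(BJ)/def2-SVP to B3LYP-D3(BJ)/6-31G(d)//B3LYP-D3(BJ)/def2-SVP, in electronic energy in the gas phase, moves the barrier, counted from the separated molecules, by 0.5 kcal/mol: the two values count as about the same. For the further basis set, going from B3LYP-D3(BJ)/def2-SVP to B3LYP-D3(BJ)/def2-TZVP//B3LYP-D3(BJ)/def2-SVP, in electronic energy in the gas phase, raises the barrier, counted from the separated molecules, by 6.6 kcal/mol. With the second functional, going from B3LYP-D3(BJ)/def2-SVP to PBE0-D3(BJ)/def2-TZVP//B3LYP-D3(BJ)/def2-SVP, in electronic energy in the gas phase, raises the barrier, counted from the separated molecules, by 4.1 kcal/mol. And with the third functional, going from B3LYP-D3(BJ)/def2-SVP to ωB97X-D/6-311+G(d,p)//B3LYP-D3(BJ)/def2-SVP, in electronic energy in the gas phase, raises the barrier, counted from the separated molecules, by 7.6 kcal/mol.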